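`c12nc(C)[c:2](c(-c3ccccc3)c1cccc2)[C:5]([NH:1][c:7]1ccnc[cH:4]1)=[O:6]`

The part that moves is C5-N1, the bond between the carbonyl carbon and the amide nitrogen, in this molecule: `c12nc(C)[c:2](c(-c3ccccc3)c1cccc2)[C:5]([NH:1][c:7]1ccnc[cH:4]1)=[O:6]`. Behind both geometries and energies stands OrbMol v2 (a neural network potential). Start and end are drawn alike, every atom keeps its bonds, and all the action lies in how the groups turn around them. The motion is a rotation about the bond from carbon to nitrogen in an N-aryl amide.

On the carbon side, C5 carries O6 as its carbonyl oxygen and hangs on C2, a ring carbon of a quinoline. C2 has a substituted ring carbon on either flank: one bears a methyl group and also touches the quinoline nitrogen, the other bears a phenyl ring. On the nitrogen side, N1 carries H1 and C7. C7 belongs to a pyridine ring whose nitrogen stands opposite it, and C4 is one of the two ring carbons beside C7.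

The drawing leaves plenty open. Which of H1 and C7 stands on the side of O6 at each end? How far round has the bond gone at the top of the path, and where do H1 and C7 sit there? Does C5-N1 stretch on the way up? Does N1 stay flat or fold into a pyramid? Do the neighbouring bonds C2-C5 and N1-C7 sit still? How tall is the barrier, and how do the two ends compare?

First, the two ends. In the first minimum C7 stands on the side of O6, and in the second minimum H1 does. Now the angles. The dihedral angle O6-C5-N1-H1 runs from about -175° in the first minimum to 66° in the transition structure and to about -10° in the second minimum. At the saddle point the torsion angle O6-C5-N1-C7 comes to -68°; it is about -15° in the first minimum and about -175° in the second minimum. At the transition state C7 and H1 straddle the carbonyl plane and lean toward O6.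

Next, the bond itself. At the saddle point C5-N1 comes to 1.45 Å; it is 1.37 Å in the first minimum and 1.38 Å in the second minimum. Then the nitrogen. The sum of the three bond angles at N1 is 358° in the first minimum, about 345° in the transition state and 359° in the second minimum. Only one of the two ways over the top was calculated.

Now the neighbours. The group joined through C2-C5 turns as well. C5-C2 is 1.50 Å at all three points. A turn about N1-C7 comes with the motion. The twist about N1-C7 (zero when flat) is about 20° in the first minimum, about 15° in the transition structure and about 40° in the second minimum.

Before the numbers, a note on where they come from. OrbMol v2 stands in for ωB97M-V with def2-TZVPD. Last come the energies. Gas-phase electronic energy is meant, measured from the starting minimum. The path from the first minimum to the second crosses an 18.7 kcal/mol barrier. A single initial conformer stands behind the barrier. The end lies at 0.7 kcal/mol against the start, which counts as level.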